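Student: Can you walk me through what happens when this azide meets this nitrile?

Tutor: Gladly, and the drawing comes before everything else: `Fc1c(F)c(F)c([N:1]=[N+:6]=[N-:5])c(F)c1F.Fc1cc(F)cc([C:4]#[N:9])c1>>Fc1cc(F)cc(-[c:4]2[n:1](-c3c(F)c(F)c(F)c(F)c3F)[n:6][n:5][n:9]2)c1`. Take your time over the labels; they carry everything below. On the left, N1 is the azide nitrogen bonded to a benzene ring that carries five fluorines. The two ring positions next to the carbon bearing N1 both hold fluorine. N1 continues to N6, which carries the formal plus charge, and N6 continues to N5, which carries the formal minus charge.

The second molecule holds a cyano group: C4 is its carbon and N9 its nitrogen, joined by a triple bond. C4 stands on a benzene ring with two fluorines. The ring positions next to the carbon bearing C4 hold hydrogen, and the two fluorines sit on the positions beyond those.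

Now read the right-hand side. Two new bonds appear there: N1-C4 forms and N5-N9 forms. The drawn product holds a five-membered ring of four nitrogens and one carbon. Walk around that ring by its labels: C4, N1, N6, N5, N9, and back to C4. The ring with five fluorines stays on N1, and the ring with two fluorines stays on C4.

As drawn, from left to right, this step is a 1,3-dipolar cycloaddition of an organic azide to a cyano group.

The drawing stops there. It leaves open how high the pass between the two ends stands, and where on the way that pass lies. For those answers we turn to the calculation, and two conventions come with it. What follows is electronic energy at B3LYP-D3(BJ)/def2-SVP in the gas phase, with each barrier counted from the complex of the two partners, wherever nothing else is named. Bond orders are Wiberg bond orders in the IAO basis and charges are IAO charges.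

Keep your eye on two pairs of atoms along the way, N1 with C4 and N5 with N9. The point at 4% of the stretch of the path in which the bonds change has an electronic energy at B3LYP-D3(BJ)/def2-SVP in the gas phase of 19.8 kcal/mol above the complex of the two partners, with 2.34 Å for N1-C4 (bond order 0.08), 2.42 Å for N5-N9 (0.07).

How high is the pass? Along this path the calculation finds a 31.0 kcal/mol barrier at B3LYP-D3(BJ)/def2-SVP in the gas phase, in electronic energy, above the complex of the two partners, and beside it stands a 32.4 kcal/mol barrier at ωB97M-V/def2-TZVP//B3LYP-D3(BJ)/def2-SVP in the gas phase, in electronic energy, above the complex of the two partners.

Where does the transition state lie? 44% of the stretch of the path in which the bonds change lies before the transition state. Judged by how far the bond changes have come at the transition state, 32% on average (under 40% early, over 60% late), the transition state is early; the per cent of the stretch says where it lies on the way, which is another measure. The path has a single stage.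

Now return to N1 and C4, and to N5 and N9, once more. The point at 75% of the stretch of the path in which the bonds change has an electronic energy at B3LYP-D3(BJ)/def2-SVP in the gas phase of 14.7 kcal/mol above the complex of the two partners, with 1.58 Å for N1-C4 (bond order 0.89), 1.71 Å for N5-N9 (0.87).

The point at 75% of that stretch is not the path's end: its energy stands 31.1 kcal/mol above the minimum at the product end of the path. Counted over the step, the calculation gives a -16.4 kcal/mol reaction energy at B3LYP-D3(BJ)/def2-SVP in the gas phase, in electronic energy, between the minima at the two ends of the path.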